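Begin with what the drawing can vouch for. In `Cl[c:3]1[cH:9][cH:8][cH:4]o1` the chlorine sits on C3, right beside the ring oxygen; C4, on the other side of that oxygen, bears a hydrogen. In `[CH2:2]=[CH:5]C(=O)C(F)(F)F` C5 carries the ketone with its trifluoromethyl group, and C2 is a bare methylene end.

What must happen to these two molecules in any case? Two new bonds form between the ring carbons C3 and C4 and the alkene carbons C5 and C2. C5-C2 drops to a single bond, C3-C9 and C8-C4 each drop to a single bond, and C9-C8 rises to a double bond.

The fork is a question of which end meets which. The ortho paths close C3-C5 and C4-C2, as in `Cl[c:3]1o[cH:4][cH:8][cH:9]1.O=C(C(F)(F)F)[CH:5]=[CH2:2]>>O=C(C(F)(F)F)[C@@H:5]1[C@@:3]2(Cl)O[C@H:4]([CH:8]=[CH:9]2)[CH2:2]1`. The meta paths close C3-C2 and C4-C5, as in `Cl[c:3]1o[cH:4][cH:8][cH:9]1.O=C(C(F)(F)F)[CH:5]=[CH2:2]>>O=C(C(F)(F)F)[C@H:5]1[C@@H:4]2O[C@@:3](Cl)([CH:9]=[CH:8]2)[CH2:2]1`. Within a pairing the bonds are the same, and the names endo and exo tell the two paths apart. In all four transition states the reacting atoms form a ring of six atoms, and in all four the ketone carbonyl is s-cis to the reacting C5-C2 double bond.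

Which order of the barriers could be argued from these structures alone? The forecaster reasoned that the ring oxygen and the chlorine would push the largest occupied-orbital amplitude onto C4. It reasoned that the carbonyl and trifluoromethyl groups would leave C2 as the most electrophilic site. The forecaster expected that C4-C2 would form most readily, so both ortho paths should lie below both meta paths. The forecaster argued that the endo arrangement would add a stabilising overlap at the carbonyl carbon, so endo should lie below exo within each pairing. The forecaster judged that the barriers would rise from the endo ortho path through the exo ortho path and the endo meta path to the exo meta path.

The level is ωB97M-V/def2-TZVP//B3LYP-D3(BJ)/def2-SVP in the gas phase and the energies are given in electronic energy, unless something else is named; a barrier is counted from the separated molecules. On the barriers: the blind forecast that the barriers would rise in the order the endo ortho path, the exo ortho path, the endo meta path and the exo meta path does not hold: in rising order of the barrier in electronic energy above the separated molecules at ωB97M-V/def2-TZVP//B3LYP-D3(BJ)/def2-SVP in the gas phase: the endo ortho path, 11.9 kcal/mol; the endo meta path, 13.0 kcal/mol; the exo meta path, 15.3 kcal/mol, and the exo ortho path, 15.4 kcal/mol, about the same.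

What does that leave between the two endo paths? The endo ortho path is favoured over the endo meta path, of the paths computed, and the barrier in electronic energy above the separated molecules at ωB97M-V/def2-TZVP//B3LYP-D3(BJ)/def2-SVP in the gas phase of the endo meta path lies 1.1 kcal/mol above that of the endo ortho path. And the two exo paths, set against the same reference? The barrier in electronic energy above the separated molecules at ωB97M-V/def2-TZVP//B3LYP-D3(BJ)/def2-SVP in the gas phase of the exo meta path lies 3.4 kcal/mol above that of the endo ortho path. Likewise, the barrier in electronic energy above the separated molecules at ωB97M-V/def2-TZVP//B3LYP-D3(BJ)/def2-SVP in the gas phase of the exo ortho path lies 3.5 kcal/mol above that of the endo ortho path.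

A barrier leaves open what the bonds are doing at the saddle point. What has to be known next is how far each forming bond has come. As a yardstick, the bond orders are of Wiberg's kind, in the IAO basis, at B3LYP-D3(BJ)/def2-SVP.

Take the endo ortho path: C3-C5 has made 14% of its change in bond order at the transition state of the endo ortho path, and C4-C2 has made 58% of its change in bond order. Over the pair, on average the two forming bonds stand at 36% of their change in bond order, and the transition state of the endo ortho path is early.

The meta pairing has the ends joined the other way round. Here C3-C2 has made 57% of its change in bond order at the transition state of the endo meta path, and C4-C5 has made 22% of its change in bond order. For this path, on average the two forming bonds stand at 40% of their change in bond order, and the transition state of the endo meta path is early.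

What does the exo form of that pairing do with the same two bonds? Here C3-C2 has made 56% of its change in bond order at the transition state of the exo meta path, and C4-C5 has made 27% of its change in bond order. Over both bonds, on average the two forming bonds stand at 42% of their change in bond order, and the transition state of the exo meta path is central.

That leaves the exo ortho path. Here C3-C5 has made 21% of its change in bond order at the transition state of the exo ortho path, and C4-C2 has made 59% of its change in bond order. Across the pair, on average the two forming bonds stand at 40% of their change in bond order, and the transition state of the exo ortho path is central.

Is there one number for the balance between the two new bonds of a path? In rising order of the synchronicity at the transition state: the endo ortho path, 0.39; the exo ortho path, 0.53, and the endo meta path, 0.56, about the same; the exo meta path, 0.65.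

And what lies beyond each saddle point, at the products? The calculation gives a reaction energy of -15.9 kcal/mol in electronic energy between the separate, relaxed molecules of the two sides at ωB97M-V/def2-TZVP//B3LYP-D3(BJ)/def2-SVP in the gas phase on the endo ortho path. Next comes a reaction energy of -17.5 kcal/mol in electronic energy between the separate, relaxed molecules of the two sides at ωB97M-V/def2-TZVP//B3LYP-D3(BJ)/def2-SVP in the gas phase on the endo meta path. Beside it stands a reaction energy of -16.8 kcal/mol in electronic energy between the separate, relaxed molecules of the two sides at ωB97M-V/def2-TZVP//B3LYP-D3(BJ)/def2-SVP in the gas phase on the exo meta path. The fourth product comes with a reaction energy of -15.3 kcal/mol in electronic energy between the separate, relaxed molecules of the two sides at ωB97M-V/def2-TZVP//B3LYP-D3(BJ)/def2-SVP in the gas phase on the exo ortho path.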